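Let us put the step on the board and read it before we calculate anything: `Cl[C:2]([CH:8]=[C:1]=[O:6])=[O:4].FC(F)[CH:9]=[O:3]>>FC(F)[C@H:9]1[O:4][C:2](Cl)=[CH:8][C:1](=[O:6])[O:3]1`. On the left we have the ketene `[O:6]=[C:1]=[CH:8][C:2](=[O:4])Cl`, the same in both of our reactions. The chlorine sits on C2, which also carries O4 and is joined through C8 to the ketene carbon C1. The aldehyde we have drawn is `[O:3]=[CH:9]C(F)F`, with a difluoromethyl group on C9. Its counterpart is `[O:3]=[CH:9]C1OCCO1`, where C9 carries a 1,3-dioxolan-2-yl group. The one change we have made sits directly on C9, an atom that gains a bond.

Two new bonds appear in the drawing, O4-C9 and C1-O3. C2-C8 rises to a double bond. O4-C2 drops to a single bond, C8-C1 drops to a single bond, and C9-O3 drops to a single bond.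

What would we anticipate from the structures alone? The forecaster reasoned that the two fluorines would make C9 more electrophilic than the acetal carbon of the other group. The forecaster argued, mistakenly, that the ring oxygens of that group could feed lone-pair density back toward the carbonyl; in fact the saturated acetal carbon keeps them out of conjugation with it, and they withdraw inductively. The forecaster judged the attack of O4 on C9 to be the more demanding of the two bond formations. The forecaster concluded that the difluoromethyl member would have the lower barrier, and it guessed a figure for the gap.

Energies are given in electronic energy at ωB97M-V/def2-TZVP//B3LYP-D3(BJ)/def2-SVP in the gas phase, unless something else is named, and a barrier is counted from the separated molecules. On the ordering of our two members, the blind forecast that the difluoromethyl member would have the lower barrier does not hold: the barrier in electronic energy above the separated molecules at ωB97M-V/def2-TZVP//B3LYP-D3(BJ)/def2-SVP in the gas phase for the 1,3-dioxolan-2-yl member, 3.3 kcal/mol, is lower than that for the difluoromethyl member, 6.7 kcal/mol. The blind forecast of 1.5 kcal/mol for the gap by which the difluoromethyl member would lie below the other, both barriers taken in electronic energy above the separated molecules at ωB97M-V/def2-TZVP//B3LYP-D3(BJ)/def2-SVP in the gas phase, came out 4.9 kcal/mol too large. With the group on C9 as the one change, the barrier in electronic energy above the separated molecules at ωB97M-V/def2-TZVP//B3LYP-D3(BJ)/def2-SVP in the gas phase of the difluoromethyl member lies 3.4 kcal/mol above that of the 1,3-dioxolan-2-yl member.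

Now we look at the two saddle points, bond by bond. The group stands on C9, and the bond we ask about next is O4-C9. O4-C9 at the transition state of the difluoromethyl member, 2.08 Å, is shorter than that bond at the transition state of the 1,3-dioxolan-2-yl member, 2.19 Å. We move across to the other new bond. C1-O3 at the transition state of the difluoromethyl member, 1.91 Å, is longer than that bond at the transition state of the 1,3-dioxolan-2-yl member, 1.86 Å. Let us now set the two distances side by side within each member. O4-C9 at the transition state of the difluoromethyl member, 2.08 Å, is longer than C1-O3, 1.91 Å, and C1-O3 at the transition state of the 1,3-dioxolan-2-yl member, 1.86 Å, is shorter than O4-C9, 2.19 Å.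

We also want the charges on the reacting atoms, and a word on what we mean by them. By bond order is meant the Wiberg bond order in the IAO basis, by charge the IAO charge, at B3LYP-D3(BJ)/def2-SVP. Turning to those atoms, the two members are about the same in the charge on O4, the charge on C1, the charge on C9 and the charge on O3, all at the transition state. As for the place of the saddle point on the path, the transition state is early in both members.

Where does the step end? We draw the products, `O=C1C=C(Cl)O[C@H](C(F)F)O1` and `O=C1C=C(Cl)O[C@H](C2OCCO2)O1`. The reaction energy in electronic energy between the separate, relaxed molecules of the two sides at ωB97M-V/def2-TZVP//B3LYP-D3(BJ)/def2-SVP in the gas phase for the 1,3-dioxolan-2-yl member, -25.4 kcal/mol, is lower than that for the difluoromethyl member, -21.3 kcal/mol. One more pair of barriers belongs on our board: the barrier in electronic energy above the separated molecules at B3LYP-D3(BJ)/def2-SVP in the gas phase for the 1,3-dioxolan-2-yl member, -2.0 kcal/mol, is lower than that for the difluoromethyl member, 1.5 kcal/mol.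

And the O4-C9 distance at the transition state, does it go along with the barrier?

In this pair the lower barrier in electronic energy above the separated molecules at ωB97M-V/def2-TZVP//B3LYP-D3(BJ)/def2-SVP in the gas phase goes with the longer O4-C9 distance at the transition state.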